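The ring of atoms in which the bonds change is read from the reaction as drawn: `C/[N+:5]([CH2-:6])=[CH:2]\c1ccccc1.Cl[C:7]#[CH:8]>>C[N:5]1[CH2:6][CH:8]=[C:7](Cl)[C@@H:2]1c1ccccc1`.

The step drawn here, read from left to right, is a 1,3-dipolar cycloaddition of an azomethine ylide to an alkyne.

What stands on the left? The ylide is an open chain of three atoms, C2, N5 and C6. N5 carries the formal positive charge and a methyl group, C6 is a methylene end with the formal negative charge, and C2 carries a phenyl group and one hydrogen. Beside it stands chloroacetylene, with chlorine on C7 and hydrogen on C8.

What stands on the right? One uncharged molecule, a dihydropyrrole, whose five-membered ring runs through N5, C6, C8, C7 and C2.

Which bonds are new? C2-C7 forms, joining the carbon with the phenyl group to the carbon with the chlorine. C6-C8 forms, joining the methylene end to the alkyne carbon with the hydrogen.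

Which bonds are gone? No pair of atoms loses its bond entirely. C2-N5 drops to a single bond. C7-C8 is a triple bond on the left and a double bond on the right. The formal charges on N5 and C6 are gone as well.

What does the drawing give the reacting atoms on the right? The chlorine and the phenyl group stand on neighbouring ring atoms, and C2 is a stereocentre, drawn in one configuration.

Each reaction energy is the difference between the separate, relaxed molecules of the two sides: what the product side has, less what the reactant side has; the level is B3LYP-D3(BJ)/def2-SVP in the gas phase, for geometries and harmonic frequencies too; throughout this class two molecules become one. This step's reaction energy is -91.9 kcal/mol in electronic energy and -87.4 kcal/mol with zero-point energy: a correction of +4.5 kcal/mol. The correction is a change in zero-point energy, the energy that every vibration keeps even at absolute zero: where two molecules join, part of their translation and rotation turns into new vibrations, which add to the product side's zero-point energy. Over all 22,029 computed steps in which two molecules become one, whatever their class, none larger than 28 non-hydrogen atoms, the middle one of the corrections is +4.5 kcal/mol; four in five stay between +3.4 kcal/mol and +5.6 kcal/mol; for a similar step of a class not counted here: add 4.5 kcal/mol to its electronic reaction energy; margin 1.1 kcal/mol. That margin comes from the classes counted, most of them cycloadditions, and holds less often outside them. +4.8 kcal/mol is the median correction of 482 counted steps of this one class; four in five of them lie from +4.2 kcal/mol to +5.8 kcal/mol; this step lies inside that range. To estimate the reaction energy with zero-point energy of a further step of this class, add 4.8 kcal/mol to its electronic reaction energy and allow 1.0 kcal/mol, as far as that range reaches from the median; it is the correction's spread that the margin measures: how accurate the reaction energy is at this level is another matter. On this step the rule by the count of molecules gives -87.4 kcal/mol, which is the computed value to the tenth. With the class's median instead, -91.9 kcal/mol plus 4.8 kcal/mol makes -87.1 kcal/mol, 0.3 kcal/mol away from the computed -87.4 kcal/mol, inside the class's margin of 1.0 kcal/mol; on this step the rule by the count of molecules is the closer of the two.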